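`[H]/[O+:6]=[C-:4]/[C:5](=C)[C:9](C)(C)C`

C9-C4 forms in `[H]/[O+:6]=[C-:4]/[C:5](=C)[C:9](C)(C)C>>C=[C:5]=[C:4]([OH:6])[C:9](C)(C)C`. C9-C5 breaks. What changes in this step is this: a carbon-carbon bond forms, a carbon-carbon bond breaks, a carbon-carbon single bond becomes a double bond and a carbon-oxygen double bond becomes a single bond; the class of this step holds steps that start from one molecule, taken from a public data set and computed anew, that share one pattern of such changes with it. The class takes in which changing bonds share an atom and leaves out all else in a structure; in size the members go up to 10 non-hydrogen atoms. The reactant is drawn with formal charges on two neighbouring atoms: O6 carries a positive charge and one hydrogen, and C4, joined to it by a double bond, carries a negative charge. C4 has no hydrogen, and its one other neighbour is C5. C5 has three neighbours: C4, a methylene end held by a double bond, and C9. C9 is the quaternary carbon of a tert-butyl group and carries that group's three methyl groups. In the same step, C4-O6 drops to a single bond and C4-C5 rises to a double bond. At the saddle point C4, C5 and C9 form a three-membered ring, with O6 outside it. The product is an allene, neutral as drawn: C5 now stands between two double bonds, one to C4 and one to the methylene end, and C4 bears the hydroxyl group of O6 and the tert-butyl group. Barriers from the minimum at the reactant end of the path, in electronic energy, in the gas phase, on geometries optimised at B3LYP-D3(BJ)/def2-SVP. Between B3LYP/def2-SVP and B3LYP-D3(BJ)/def2-SVP this step's barrier moves by -0.2 kcal/mol: from 39.3 kcal/mol to 39.1 kcal/mol. Its class, 62 steps computed alike, has a median of +0.1 kcal/mol for that change, with eight of ten from -0.1 kcal/mol to +0.5 kcal/mol: this step lies under the lower end of that span. A small median move, +0.1 kcal/mol: the allowance is what to mind; for a next step of this class computed alike, add the class's median to its barrier at B3LYP/def2-SVP and allow 0.4 kcal/mol either way for the barrier at B3LYP-D3(BJ)/def2-SVP: in the class itself that held for eight of ten or more of the steps. For this step the sum of 39.3 kcal/mol and the median is 39.4 kcal/mol; the barrier at B3LYP-D3(BJ)/def2-SVP is 39.1 kcal/mol, 0.3 kcal/mol away, within the allowance; without the median the distance is 0.2 kcal/mol; for this one step adding the median widens the miss; that allowance is the span's longer side from the median: a step can lie beyond the end nearer the median and within the allowance. This step is itself among the 62 steps counted.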